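Read as drawn, this case turns on what sits on four atoms. The diazo compound `CC[CH:3]=[N+:7]=[N-:2]` bears an ethyl group and one hydrogen on its carbon end, C3, while its terminal nitrogen, N2, bears no substituent. The alkyne `C[C:4]#[C:1]c1ccco1` is unsymmetrical: C4 bears a methyl group and C1 bears a furan ring. Each end of the diazo compound can therefore meet either alkyne carbon, and the fork has two branches.

On path 1, drawn as `CC[CH:3]=[N+:7]=[N-:2].C[C:4]#[C:1]c1ccco1>>CC[C@@H:3]1[N:7]=[N:2][C:1](c2ccco2)=[C:4]1C`, the new bonds are C3-C4 and N2-C1. The furyl-bearing carbon ends up bound to nitrogen, and the methyl-bearing carbon sits beside C3. On path 2, drawn as `CC[CH:3]=[N+:7]=[N-:2].C[C:4]#[C:1]c1ccco1>>CC[C@@H:3]1[N:7]=[N:2][C:4](C)=[C:1]1c1ccco1`, the new bonds are C3-C1 and N2-C4. Here the methyl-bearing carbon is bound to nitrogen, and the furyl-bearing carbon sits beside C3. Two bonds form on each path, and each product contains a five-membered ring built from C3, N7, N2 and both alkyne carbons. In both products C3-N7 drops to a single bond, C1-C4 drops from a triple to a double bond, and C3 carries the ethyl group and its hydrogen as a ring member.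

Which branch should carry the lower barrier, judged from the drawings alone? The forecaster reasoned that C3 would act as the nucleophilic end of the diazo compound. It reasoned that the acceptor orbital of the alkyne would have its larger lobe on C4, remote from the furan ring. The forecaster expected that C3 would pair with C4 and that N2 would pair with C1. The forecaster mistook the new carbon-nitrogen bond, which is single in the drawn product, for a double bond, and thought that conjugation of the furyl group along it would begin to help the transition state of path 1. On path 2 the ethyl and furyl groups were expected to be pressed together across the forming C3-C1 bond. The forecaster judged that path 1 would have the lower barrier and that a clear gap would separate the two.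

Unless something else is named, an energy here is an electronic energy at ωB97M-V/def2-TZVP on geometries from B3LYP-D3(BJ)/def2-SVP in the gas phase and a barrier is counted from the separated molecules. On the order of the two barriers, the blind forecast that path 1 would have the lower barrier does not hold: the barrier in electronic energy above the separated molecules at ωB97M-V/def2-TZVP//B3LYP-D3(BJ)/def2-SVP in the gas phase on path 2, 12.6 kcal/mol, is lower than that on path 1, 15.3 kcal/mol. The blind forecast of 3.0 kcal/mol for the gap by which path 1 would lie below the other, both barriers taken in electronic energy above the separated molecules at ωB97M-V/def2-TZVP//B3LYP-D3(BJ)/def2-SVP in the gas phase, came out 5.7 kcal/mol too large.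

The geometry of each saddle point comes next. The first of them shows 2.25 Å for C3-C4 and 2.40 Å for N2-C1 at the transition state of path 1. By bond order is meant the Wiberg bond order in the IAO basis, at B3LYP-D3(BJ)/def2-SVP. Read in these terms, C3-C4 stands at 29% of its change in bond order at the transition state of path 1, and N2-C1 stands at 20% of its change in bond order. The second saddle point, reached from the same two molecules, has 2.30 Å for C3-C1 and 2.31 Å for N2-C4 at the transition state of path 2. There, C3-C1 stands at 27% of its change in bond order, and N2-C4 stands at 22% of its change in bond order. As for the place of these structures along the reaction coordinate, the transition state is early in both paths.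

Now the two paths can be set side by side. In the calculation, path 2 is favoured over path 1, of the paths computed. Expressed as a gap, the barrier in electronic energy above the separated molecules at ωB97M-V/def2-TZVP//B3LYP-D3(BJ)/def2-SVP in the gas phase of path 2 lies 2.7 kcal/mol below that of path 1. Turning from the saddle points to the two ring products, the reaction energy in electronic energy between the separate, relaxed molecules of the two sides at ωB97M-V/def2-TZVP//B3LYP-D3(BJ)/def2-SVP in the gas phase on path 2, -61.6 kcal/mol, is lower than that on path 1, -59.8 kcal/mol. The same pair of saddle points carries a second set of numbers, for which the barrier in electronic energy above the separated molecules at B3LYP-D3(BJ)/def2-SVP in the gas phase on path 2, 9.2 kcal/mol, is lower than that on path 1, 12.2 kcal/mol.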